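The azide `Fc1c(F)c(F)c([N:8]=[N+:3]=[N-:9])c(F)c1F` carries a ring with five fluorine atoms on N8, while N3 stands in the middle of the azide chain and N9 at its free end. The alkyne `COC(=O)C[C:4]#[CH:2]` has a hydrogen on C2, and C4 bears a methylene group joined to a methyl ester. Each partner thus offers one reacting atom with a substituent and one without, and two orientations can be drawn. On the substituted carbon at substituted nitrogen path, drawn as `Fc1c(F)c(F)c([N:8]=[N+:3]=[N-:9])c(F)c1F.COC(=O)C[C:4]#[CH:2]>>COC(=O)C[c:4]1[n:8](-c2c(F)c(F)c(F)c(F)c2F)[n:3][n:9][cH:2]1`, N8-C4 forms and N9-C2 forms. On the substituted carbon at terminal nitrogen path, drawn as `Fc1c(F)c(F)c([N:8]=[N+:3]=[N-:9])c(F)c1F.COC(=O)C[C:4]#[CH:2]>>COC(=O)C[c:4]1[n:9][n:3][n:8](-c2c(F)c(F)c(F)c(F)c2F)[cH:2]1`, N8-C2 forms and N9-C4 forms. In the one product the aryl ring on N8 and the ester arm on C4 sit on adjacent ring atoms, and in the other C2 stands between N8 and C4.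

The forecaster reasoned that the fluorinated ring would pull density from the azide and that the alkyne's filled orbital would then pair with the azide's empty one. The forecaster reasoned that the larger lobes of these orbitals would lie on N9 and C2. The forecaster argued that this pairing would lean toward the path joining N9 to C2. The forecaster judged that this bias would be weak for an alkyl-type alkyne. The forecaster reasoned that on that same path the aryl group and the ester arm would have to approach each other. The ortho fluorines would add to that approach, in the forecaster's view. The forecaster expected that this term would outweigh the orbital one. The forecaster expected that the substituted carbon at terminal nitrogen path would have the lower barrier, and it guessed a value for the gap.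

Unless something else is named, barriers are counted from the separated molecules and given in electronic energy, in the gas phase, at ωB97M-V/def2-TZVP//B3LYP-D3(BJ)/def2-SVP. The blind forecast that the substituted carbon at terminal nitrogen path would have the lower barrier does not hold: the barrier in electronic energy above the separated molecules at ωB97M-V/def2-TZVP//B3LYP-D3(BJ)/def2-SVP in the gas phase on the substituted carbon at substituted nitrogen path, 14.6 kcal/mol, is lower than that on the substituted carbon at terminal nitrogen path, 17.4 kcal/mol. As for the size of the gap, the blind forecast of 1.5 kcal/mol for the gap by which the substituted carbon at terminal nitrogen path would lie below the other, both barriers taken in electronic energy above the separated molecules at ωB97M-V/def2-TZVP//B3LYP-D3(BJ)/def2-SVP in the gas phase, came out 4.3 kcal/mol too large.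

The geometry of the two saddle points comes next. N9-C2 at the transition state of the substituted carbon at substituted nitrogen path, 2.13 Å, is shorter than N8-C4, 2.23 Å. On the rival pairing of atoms, N8-C2 at the transition state of the substituted carbon at terminal nitrogen path, 2.22 Å, is longer than N9-C4, 2.10 Å. The progress of these bonds needs a measure, and here bond orders are Wiberg bond orders in the IAO basis, at B3LYP-D3(BJ)/def2-SVP. By that measure, at the transition state of the substituted carbon at terminal nitrogen path, N9-C4 and N8-C2 are about equally far along. The transition state is early in both paths, and the two paths are about the same in the mean share of their change in bond order that the two forming bonds have made and the synchronicity, all at the transition state.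

Back to the energies of the two paths. The substituted carbon at substituted nitrogen path is favoured over the substituted carbon at terminal nitrogen path, of the paths computed, and the barrier in electronic energy above the separated molecules at ωB97M-V/def2-TZVP//B3LYP-D3(BJ)/def2-SVP in the gas phase of the substituted carbon at terminal nitrogen path lies 2.8 kcal/mol above that of the substituted carbon at substituted nitrogen path. Beyond the saddle points lie the products, each with a five-membered ring of three nitrogen atoms and two carbon atoms. For these products, the reaction energy in electronic energy between the separate, relaxed molecules of the two sides at ωB97M-V/def2-TZVP//B3LYP-D3(BJ)/def2-SVP in the gas phase on the substituted carbon at substituted nitrogen path, -74.4 kcal/mol, and that on the substituted carbon at terminal nitrogen path, -73.6 kcal/mol, are about the same. The level used for the geometries gives a second pair of barriers, and the barrier in electronic energy above the separated molecules at B3LYP-D3(BJ)/def2-SVP in the gas phase on the substituted carbon at substituted nitrogen path, 7.2 kcal/mol, is lower than that on the substituted carbon at terminal nitrogen path, 11.5 kcal/mol.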